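`C[C:3](C)=[S+:2][O-:7].C[C:4]#[C:8]c1cccnc1`

Two methyl groups sit on C3 of the sulfine `C[C:3](C)=[S+:2][O-:7]`; C3 is double-bonded to S2, which carries the positive charge and is bonded to O7, which carries the negative charge. The alkyne `C[C:4]#[C:8]c1cccnc1` has a methyl group on C4 and a pyridine ring on C8, and that ring is attached through a carbon that stands one carbon away from the ring nitrogen. The step as drawn is `C[C:3](C)=[S+:2][O-:7].C[C:4]#[C:8]c1cccnc1>>C[C:3]1(C)[S:2][O:7][C:4](C)=[C:8]1c1cccnc1`. The step drawn here, read from left to right, is a 1,3-dipolar cycloaddition of a sulfine (a thiocarbonyl oxide) to an alkyne. The two ends of the sulfine, C3 and O7, each take one alkyne carbon. C3-C8 forms, joining the carbon with the two methyl groups to the carbon with the pyridine ring. O7-C4 forms at the carbon with the single methyl group. C3-S2 drops to a single bond, and C8-C4 drops to a double bond. New in the product `C[C:4]1=[C:8](c2cccnc2)[C:3](C)(C)[S:2][O:7]1` is a ring of C3, S2, O7, C4 and C8; S2 and O7 are neutral in it, and C3 bears four single bonds. Gas phase, electronic energies, barriers from the complex of the two partners; the geometries come from B3LYP-D3(BJ)/def2-SVP. +5.7 kcal/mol: by so much this step's barrier moves from B3LYP-D3(BJ)/def2-SVP, 23.7 kcal/mol, to B3LYP-D3(BJ)/def2-TZVP, 29.4 kcal/mol. In its class, 50 steps computed alike, the same change comes to +4.8 kcal/mol in the median and to between +3.8 kcal/mol and +5.7 kcal/mol in eight of ten: this step lies at the upper edge of that span. Take the barrier at B3LYP-D3(BJ)/def2-SVP of a next step computed alike and add the median of its class; the barrier at B3LYP-D3(BJ)/def2-TZVP should lie within 1.0 kcal/mol of that: the sum lay that near in eight of ten or more of the steps counted. Taken as it is, this step's barrier at B3LYP-D3(BJ)/def2-SVP misses the one at B3LYP-D3(BJ)/def2-TZVP by 5.7 kcal/mol; with the median added it reads 28.5 kcal/mol and misses by 0.9 kcal/mol: within the allowance. This step is one of the 50 steps counted.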